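Which bonds have to be made and broken in `Cl[C:8]#[N+:7][O-:1].CC(C)(C)C(=O)[CH:2]=[CH2:3]>>CC(C)(C)C(=O)[C@H:2]1[C:8](Cl)=[N:7][O:1][CH2:3]1`? Take the labels one at a time. C8-C2 forms, and O1-C3 forms: those are the two new bonds. And what breaks? Look closely and you find that no bond goes away entirely. C8-N7 drops to a double bond, and C2-C3 drops to a single bond. O1 stays joined to N7 in the product as drawn.

Now read the two partners. The chlorine compound `[O-:1][N+:7]#[C:8]Cl` is a nitrile oxide: its chain runs from the chlorine through C8 and N7 to O1, with a triple bond between C8 and N7, a formal plus on N7 and a formal minus on O1. The partner `[CH2:3]=[CH:2]C(=O)C(C)(C)C` is a vinyl ketone: C2 and C3 are its two alkene carbons, C2 carries the carbonyl with its tert-butyl group, and C3 is the methylene end.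

Which end of the alkene goes where? As drawn, C8 takes C2 and O1 takes C3. What do you get? Walk round the ring in `CC(C)(C)C(=O)[C@@H:2]1[CH2:3][O:1][N:7]=[C:8]1Cl`: C2, C8, N7, O1, C3 and back to C2, five atoms, with the chlorine on C8 and the ketone on C2. In that ring N7 and O1 carry no formal charge. C2 now has four different substituents, a hydrogen, the carbonyl carbon, C8 and C3, so it is a stereocentre, and the product is drawn with one configuration there.

This is one step, with one saddle point on the way from the complex of the partners to the product. At that saddle point the reacting atoms form a ring of five atoms, and the ketone's carbonyl group is s-cis to the reacting C2-C3 double bond. How high is it?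

Energies are electronic, at B3LYP-D3(BJ)/def2-SVP; the barrier is counted from the complex of the two partners; each number in a solvent rests on single points at the gas-phase geometries and is set against the gas phase; 0.5 kcal/mol or less counts as about the same. For this step the calculation gives a barrier of 10.3 kcal/mol in the gas phase. For acetonitrile, the conductor-like model raises the barrier by 0.1 kcal/mol; SMD lowers it by 0.7 kcal/mol: the first counts as about the same as in the gas phase. For toluene, the conductor-like model leaves the barrier unchanged to the tenth of a kcal/mol; SMD lowers it by 0.4 kcal/mol: both count as about the same as in the gas phase. In the conductor-like model the barrier comes out about the same in acetonitrile and in toluene: 0.1 kcal/mol apart. The charges are IAO charges. The labelled atoms are O1, N7 and C8 of the nitrile oxide and C2 and C3 of the alkene, and at them C8-C2 and O1-C3 form, C8-N7 drops to a double bond and C2-C3 drops to a single bond. At the transition state the labelled atoms bear 0.21 e less charge, signs aside, than at the reactant end of the path. In every 100 steps computed alike whose labelled atoms bear over 0.10 e less charge, signs aside, at the transition state, acetonitrile in the conductor-like model lowers the barrier in 31, raises it in 33 and leaves it about the same in 36: this step belongs to the 36 with about the same barrier; in SMD acetonitrile lowers this step's barrier.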